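I start at the reactant end of the path, with the open chain and nothing else. The step as drawn is `COC(=O)[C:9](/[CH:7]=[CH:3]\[CH:6]=[CH2:5])=[C:2]=O>>COC(=O)[C:9]1=[CH:7][CH:3]=[CH:6][CH2:5][C:2]1=O`. I read the left side atom by atom. C9 carries the ester group. C9 is also double-bonded to C2, and C2 holds the oxygen, so that end of the chain is a ketene. From C9 the chain runs on through C7, C3 and C6 to C5, a methylene end. C7-C3 is a double bond, drawn cis, with C9 and C6 on the same side. C6-C5 is the other double bond of that stretch. Now the right side. The product is a six-membered ring. The ester group is still on C9, C2 still holds its oxygen, and C5 now has C2 as a neighbour. The step drawn here, read from left to right, is a six-electron ring closure of a dienylketene to a cyclohexa-2,4-dienone.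

I list what must change. C2-C5 is the new bond, and it is the only one that forms. Nothing breaks. C2-C9 drops to a single bond. C7-C3 drops to a single bond. C6-C5 drops to a single bond. C9-C7 rises to a double bond. C3-C6 rises to a double bond. I count three carbon-carbon double bonds on the left and two on the right. No hydrogen moves. That is my bookkeeping, and I commit to it.

I have to track these bonds, so I fix the terms. Bond orders are Wiberg bond orders in the IAO basis. Three things are open. Where on the path does the transition state lie? How high is it? In how many stages do the bonds change? I need an energy scale for this. Unless something else is named, an energy here is an electronic energy at B3LYP-D3(BJ)/def2-SVP in the gas phase, and a barrier is counted from the minimum at the reactant end of the path.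

My gauge is the gap between C2 and C5. I walk the path with that gap in view, and I stop at a point on the climb. At 25% of the stretch of the path in which the bonds change the electronic energy at B3LYP-D3(BJ)/def2-SVP in the gas phase is 6.2 kcal/mol above the minimum at the reactant end of the path, with C2-C5 at 2.38 Å (bond order 0.15).

I keep going, to the top of the climb. I want its place on the path. The transition state lies at 43% of the stretch of the path in which the bonds change. I commit to that place and write it down. Judged by how far the bond changes have come, the transition state is early. Then the height. For the climb the calculation gives a 7.9 kcal/mol barrier in electronic energy above the minimum at the reactant end of the path at B3LYP-D3(BJ)/def2-SVP in the gas phase. Beside it stands an 11.4 kcal/mol barrier in electronic energy above the minimum at the reactant end of the path at ωB97M-V/def2-TZVP//B3LYP-D3(BJ)/def2-SVP in the gas phase.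

Now the new bond itself. At what point of the stretch does C2-C5 reach half of its change? C2-C5 reaches half of its change at 57% of the stretch of the path in which the bonds change. And the whole set of bonds on my list: in how many stages do they change? Along the path the bonds change in one stage.

One question is left for me to check on the far side of the top: where do the gap and the energy stand there? I read the same gap once more. At 97% of the stretch of the path in which the bonds change the electronic energy at B3LYP-D3(BJ)/def2-SVP in the gas phase is 16.1 kcal/mol below the minimum at the reactant end of the path, with C2-C5 at 1.63 Å (bond order 0.91). The point at 97% of that stretch is not the path's end: its energy stands 7.2 kcal/mol above the minimum at the product end of the path. The step as a whole has a reaction energy in electronic energy between the minima at the two ends of the path at B3LYP-D3(BJ)/def2-SVP in the gas phase that comes to -23.3 kcal/mol.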